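In `C1[C@@H]2[C@H]1[C@@H:5]1[CH:4]=[N:3][C@H:8]2[N:1]=[N:2]1>>C1[C@@H]2[C@H]1[CH:5]=[CH:4][N:3]=[CH:8]2.[N:2]#[N:1]`, C5 and C8 are the bridgeheads of the reactant. Each carries one hydrogen, and each is bonded to one carbon of the cyclopropane ring. On one side, the two bridgeheads are linked through the nitrogen pair: C5 is bonded to N2, C8 to N1, and N2-N1 is drawn as a double bond. On the other side stand C4 and N3, with C4 on C5, N3 on C8, and a double bond drawn between C4 and N3.

Which bonds have to change? Two bonds break, C5-N2 and N1-C8. N2-N1 is drawn as the triple bond of `N#N` on the right. In the ring that remains, C5-C4 rises to a double bond, C8-N3 rises to a double bond, and N3-C4 drops to a single bond. The cyclopropane ring stands on both sides of the arrow, now fused to the six-membered ring of `C1=C[C@H]2C[C@H]2C=N1`.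

As drawn, from left to right, this step is a retro-Diels-Alder loss of dinitrogen from the bridged adduct of an azine and an alkene or allene.

The saddle point and the minima on both sides were optimised at B3LYP-D3(BJ)/def2-SVP. Single points at B3LYP/def2-SVP and M06-2X/6-31G(d) were then taken on those geometries. How high is the barrier at each of these levels, and how far apart do the numbers lie?

The setting, unless another is named: electronic energy, B3LYP-D3(BJ)/def2-SVP, the gas phase, with a barrier measured from the reactant at its lowest located minimum. For the geometry's own level, the calculation finds a 2.1 kcal/mol barrier in electronic energy above the reactant at its lowest located minimum at B3LYP-D3(BJ)/def2-SVP in the gas phase. The first single point gives a 1.9 kcal/mol barrier in electronic energy above the reactant at its lowest located minimum at B3LYP/def2-SVP//B3LYP-D3(BJ)/def2-SVP in the gas phase. The second gives a 4.1 kcal/mol barrier in electronic energy above the reactant at its lowest located minimum at M06-2X/6-31G(d)//B3LYP-D3(BJ)/def2-SVP in the gas phase.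

What about the two ends of the step? The geometry's own level yields a reaction energy that comes to -39.7 kcal/mol in electronic energy between the separate, relaxed molecules of the two sides at B3LYP-D3(BJ)/def2-SVP in the gas phase. From the first single point comes a reaction energy that comes to -44.6 kcal/mol in electronic energy between the separate, relaxed molecules of the two sides at B3LYP/def2-SVP//B3LYP-D3(BJ)/def2-SVP in the gas phase. From the second comes a reaction energy that comes to -38.0 kcal/mol in electronic energy between the separate, relaxed molecules of the two sides at M06-2X/6-31G(d)//B3LYP-D3(BJ)/def2-SVP in the gas phase.

How large is the shift in the barrier for each single point? With B3LYP-D3(BJ)/def2-SVP as the reference, B3LYP/def2-SVP//B3LYP-D3(BJ)/def2-SVP moves the barrier, counted from the reactant at its lowest located minimum, by no more than 0.2 kcal/mol, in electronic energy in the gas phase: the two values count as about the same. And for the second single point? With B3LYP-D3(BJ)/def2-SVP as the reference, M06-2X/6-31G(d)//B3LYP-D3(BJ)/def2-SVP gives a barrier, counted from the reactant at its lowest located minimum, that is 2.0 kcal/mol higher, in electronic energy in the gas phase.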